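`CC(=O)O[c:5]1nc[cH:6][n:7][n:1]1.COB(OC)[C:4]#[CH:8]`

Two bonds have to be made, C5-C4 and C6-C8, and two have to be broken, C5-N1 and N7-C6, in this reaction: `CC(=O)O[c:5]1nc[cH:6][n:7][n:1]1.COB(OC)[C:4]#[CH:8]>>COB(OC)[c:4]1[c:5](OC(C)=O)nc[cH:6][cH:8]1.[N:7]#[N:1]`.

As drawn, from left to right, this step is a Diels-Alder reaction of a triazine or pyridazine with an alkyne in which dinitrogen leaves in the same kinetic step. From the saddle point the path followed at this level leads down to the aromatic ring and dinitrogen and passes the bicyclic adduct's geometry without stopping at a minimum.

The molecule on the left is a six-membered ring of three nitrogen atoms and three carbon atoms. N1 and N7 are neighbours in that ring. C5 is bonded to N1 and carries the acetyloxy group through its ester oxygen; its other ring neighbour is the third nitrogen, which has no label. C6 is bonded to N7 and carries one hydrogen. C5 and C6 stand opposite each other across the ring, with N1 and N7 on one side and, on the other, the third nitrogen and an unlabelled ring carbon with its hydrogen. The partner is an alkyne, with C4 and C8 joined by a triple bond. C4 carries a boron atom with two methoxy groups, and C8 carries one hydrogen. The boron end of the alkyne meets the ring carbon with the acetyloxy group, and the hydrogen end meets the ring carbon with the hydrogen. N1 and N7 come away as dinitrogen, `N#N`. What is new in `COB(OC)[c:4]1[cH:8][cH:6]cn[c:5]1OC(C)=O` is a six-membered ring with one nitrogen, in which C4 and C8 stand side by side: C4 bears the boron group next to C5 with its acetyloxy group, and C6 and C8 bear one hydrogen each.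

Geometries from B3LYP-D3(BJ)/def2-SVP; on them electronic energies in the gas phase, barriers from the separated molecules. +7.8 kcal/mol: by so much this step's barrier moves from B3LYP-D3(BJ)/def2-SVP, 16.5 kcal/mol, to ωB97M-V/def2-TZVP, 24.3 kcal/mol. Eight of ten of the 296 steps of its class computed alike show a move between +3.0 kcal/mol and +6.4 kcal/mol, with a median of +4.1 kcal/mol: this step lies over the upper end of that span. On a next step computed alike the B3LYP-D3(BJ)/def2-SVP barrier and the class's median together estimate the barrier that ωB97M-V/def2-TZVP would give, allowance 2.3 kcal/mol: eight of ten or more of the counted steps lay inside. By themselves this step's two barriers differ by 7.8 kcal/mol; the sum with the median, 20.6 kcal/mol, is 3.7 kcal/mol off, outside the allowance. This step belongs to the 296 steps counted.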